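`C[N:6]=[N+:3]=[N-:4].CC[C:2](C(=O)OC)=[CH2:9]`

Two bonds have to be made: N6-C2 forms between the methyl-bearing nitrogen of the azide and the alkene carbon that carries two groups, and N4-C9 forms between the terminal nitrogen of the azide and the methylene end of the alkene. In the same step, N6-N3 drops to a single bond and C2-C9 drops to a single bond. No bond breaks as drawn. The whole change is `C[N:6]=[N+:3]=[N-:4].CC[C:2](C(=O)OC)=[CH2:9]>>CC[C@:2]1(C(=O)OC)[N:6](C)[N:3]=[N:4][CH2:9]1`.

The azide is methyl azide, `C[N:6]=[N+:3]=[N-:4]`. Its three nitrogen atoms form an unbranched chain. N6 carries the methyl group and is doubly bonded to N3, the central atom, which bears a formal positive charge. N3 is doubly bonded to N4, the terminal atom, which bears a formal negative charge and has no substituent. The alkene is `CC[C:2](C(=O)OC)=[CH2:9]`. C2 and C9 are the two ends of its double bond. C2 carries an ethyl group and a methyl ester group, attached through the carbonyl carbon, and has no hydrogen. C9 is a methylene end with two hydrogens and no other substituent.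

The product, `CC[C@:2]1(C(=O)OC)[N:6](C)[N:3]=[N:4][CH2:9]1`, is a triazoline with a ring of five atoms and no formal charge. Going round the ring, C2 is bonded to N6, N6 to N3, N3 to N4, N4 to C9, and C9 back to C2. N3 and N4 are joined by a double bond in the ring. The methyl group remains on N6, which now has three single bonds. The ethyl group and the ester group both remain on C2, which is bonded to N6 in the ring and now carries four different groups, drawn with one configuration. C9 is a ring methylene between C2 and N4.

This reaction's class has a card, which rests on 47 reactions of our own computing; each is, as drawn, a 1,3-dipolar cycloaddition of an azide to an alkene, and has a path that joins its two ends; all of them are computed here along the path that bonds the substituted carbon of the alkene to the substituted nitrogen of the azide, and pair an azide with a 1,1-disubstituted alkene. The level is ωB97M-V/def2-TZVP//B3LYP-D3(BJ)/def2-SVP in the gas phase, the energies are electronic, and a barrier counts from the separated molecules. From 16.1 kcal/mol to 21.1 kcal/mol run the middle eight tenths of the card's barriers; the median of all is 18.1 kcal/mol. As an estimate for a member left out, the median of the others has a mean absolute error of 2.1 kcal/mol; for 57% of the members it lies within two kcal/mol. The card's estimate for this reaction, made without it, comes to 18.3 kcal/mol. Calculated, the barrier is 16.6 kcal/mol. Among the card's barriers this one lies inside the span that holds eight of ten. The estimate came out 1.7 kcal/mol too high, a miss about as large as the card's mean error of 2.1 kcal/mol. At the saddle point, N6-C2 measures 2.15 Å to 2.27 Å in eight of ten of the card's reactions, 2.20 Å by the card's estimate and 2.18 Å in the calculation; N4-C9 measures 1.99 Å to 2.12 Å in eight of ten of the card's reactions, 2.06 Å by the card's estimate and 2.05 Å in the calculation. The saddle point is early, judged by how far the bond changes have come.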